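In `C/[N+:5]([O-:9])=[CH:4]/c1ccccc1Cl.C[C:3]#[CH:8]>>C[N:5]1[O:9][CH:8]=[C:3](C)[C@H:4]1c1ccccc1Cl`, two bonds have to be made and none is drawn as broken outright: the new bond C4-C3 forms between the carbon end of the nitrone and the internal carbon of the triple bond, and the new bond O9-C8 forms between the nitrone oxygen and the terminal carbon of the triple bond; C4-N5 drops to a single bond and C3-C8 drops to a double bond. One molecule is a nitrone: N5 bears the formal positive charge and a methyl group, O9 is bonded to N5 alone and bears the formal negative charge, and C4, double-bonded to N5, bears one hydrogen and a phenyl ring. That ring carries a chlorine atom on the ring position ortho to the carbon attached to C4. The other molecule is propyne, whose triple bond joins C3 and C8: C3 bears the methyl group and C8 a hydrogen. In the product a new ring of five atoms runs through N5, O9, C8, C3 and C4, the formal charges are gone, and C4 is now a stereocentre. A card (a summary in numbers, counted over reactions of one class) of this reaction's class rests on 43 reactions that we have computed ourselves; each is, as drawn, a 1,3-dipolar cycloaddition of a nitrone to an alkyne; all of them pair a nitrone with a terminal alkyne; for each the path counted is the one that bonds the substituted carbon of the alkyne to the carbon end of the dipole. From member to member of the card the group on the nitrone's carbon and the group on the triple bond change; as drawn they differ in nothing else. Measured from the separated molecules, every barrier here is an electronic energy at ωB97M-V/def2-TZVP//B3LYP-D3(BJ)/def2-SVP in the gas phase. Eight of ten barriers of the card lie between 7.8 kcal/mol and 16.5 kcal/mol; the median is 9.8 kcal/mol. The card checks itself: one member is left out and estimated by the median of the rest, and so each in turn; the mean miss is 2.6 kcal/mol, and for 53% of the members the estimate comes within two kcal/mol. Left out in its turn, this reaction is given 9.6 kcal/mol. This reaction's barrier from the calculation itself is 17.3 kcal/mol. This reaction's barrier falls over the upper end of the span of eight of ten of the card's barriers. Estimate and calculation lie 7.7 kcal/mol apart, the estimate too low; on the mean the card errs by 2.6 kcal/mol, so this miss is the larger. At the saddle point, eight of ten of the card's reactions show C4-C3 at 2.22 Å to 2.32 Å; estimate 2.25 Å, calculation 2.24 Å; eight of ten of the card's reactions show O9-C8 at 1.95 Å to 2.09 Å; estimate 2.02 Å, calculation 2.02 Å.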